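Start with the drawing: `N/[CH:3]=[CH:6]\C[C:5](=O)[NH2:2]>>N[CH:3]([C@H:6]1C[C:5]1=O)[NH2:2]`. The class of this step gathers steps that start from one molecule, drawn from two public data sets and recomputed alike, in each of which, as here, a carbon-carbon bond forms, a carbon-nitrogen bond forms, a carbon-nitrogen bond breaks and a carbon-carbon double bond becomes a single bond. The sorting looks at the changing bonds and at which of them share an atom, at nothing beyond in the molecule; the members hold up to 10 non-hydrogen atoms. C3 carries an amino group and one hydrogen and is doubly bonded to C6. C6 carries one hydrogen and a methylene group, and that methylene links it to C5, the carbonyl carbon of a primary amide. C5 holds the carbonyl oxygen and the amide nitrogen N2, which carries two hydrogens. The reactant is an open chain of four carbons with a nitrogen at each end: the amino group on C3 at one end, N2 on C5 at the other. Two bonds form and one breaks. The C5-N2 bond breaks, and the new N2-C3 bond joins that nitrogen to the opposite end of the chain. The C5-C6 bond forms between the carbonyl carbon and the alkene carbon next to the methylene. C3-C6 drops to a single bond. At the saddle point the reacting atoms C3, C6, C5 and N2 form a ring of four atoms. The product is a cyclopropanone: C5, C6 and the methylene carbon make a ring of three carbons, and C3, now a side chain on C6, bears two amino groups and one hydrogen. Barriers from the minimum at the reactant end of the path, in electronic energy, in the gas phase, on geometries optimised at B3LYP-D3(BJ)/def2-SVP. This step's barrier is 75.9 kcal/mol at B3LYP/def2-SVP and 75.5 kcal/mol at B3LYP-D3(BJ)/def2-SVP: it moves by -0.4 kcal/mol. Over 182 steps of the class, computed alike, that change has a median of -0.7 kcal/mol; its middle eight tenths run from -1.8 kcal/mol to +0.2 kcal/mol: this step lies inside that span. Here the allowance outweighs the class's median move, -0.7 kcal/mol; for a next step computed alike expect the barrier at B3LYP-D3(BJ)/def2-SVP within 1.1 kcal/mol of its barrier at B3LYP/def2-SVP plus the class's median: eight of ten or more of the counted steps lay inside. Taken as it is, this step's barrier at B3LYP/def2-SVP misses the one at B3LYP-D3(BJ)/def2-SVP by 0.4 kcal/mol; with the median added the sum reads 75.2 kcal/mol and misses by 0.3 kcal/mol: within the allowance. This step is one of the 182 steps counted.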